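In `C[N-:7][N+:3]#[C:8]C(F)(F)F.c1coc([CH:4]=[O:9])n1>>C[N:7]1[N:3]=[C:8](C(F)(F)F)[O:9][C@@H:4]1c1ncco1` the bonds to be made are C8-O9 and N7-C4, and the ones to be paid with are the triple bond C8-N3 and the double bond O9-C4. The step drawn here, read from left to right, is a 1,3-dipolar cycloaddition of a nitrile imine to a carbonyl group.

One molecule, `C[N-:7][N+:3]#[C:8]C(F)(F)F`, offers a chain of three reacting atoms: N7, N3 and C8. N7 carries a methyl group and the formal negative charge. N3, in the middle, carries the formal positive charge; it is joined to N7 by a single bond and to C8 by the triple bond. C8 carries a trifluoromethyl group. The other molecule, `[O:9]=[CH:4]c1ncco1`, is an aldehyde on an oxazole ring. Its carbonyl carbon C4 has one hydrogen and is attached to the ring carbon that stands between the ring oxygen and the ring nitrogen; O9 is the carbonyl oxygen. The two ends of the chain meet the carbonyl group: the negative end N7 goes onto the carbon C4, and C8 goes onto the oxygen O9. At the saddle point the reacting atoms form a ring of five atoms.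

The product, `C[N:7]1[N:3]=[C:8](C(F)(F)F)[O:9][C@@H:4]1c1ncco1`, has a new five-membered ring made of N7, N3, C8, O9 and C4, and the formal charges are gone. C8-N3 drops to a double bond and O9-C4 drops to a single bond. C8 now bears the trifluoromethyl group and O9, N7 bears its methyl group and C4, and C4 bears its hydrogen, the oxazole ring and O9, as a stereocentre in the drawing.

Electronic energies in the gas phase, barriers from the separated molecules; both levels on geometries from B3LYP-D3(BJ)/def2-SVP. This step's barrier is 8.8 kcal/mol at M06-2X/def2-TZVP and 6.3 kcal/mol at ωB97M-V/def2-TZVP: it moves by -2.5 kcal/mol. Among the 35 steps of its class computed alike the median move is -2.0 kcal/mol; between -3.3 kcal/mol and -1.5 kcal/mol lie eight of ten: this step lies inside that span. For a next step of this class computed alike: add the class's median to the barrier at M06-2X/def2-TZVP and allow for 1.3 kcal/mol: in eight of ten or more of these steps the sum lay that near the barrier at ωB97M-V/def2-TZVP. For this step too the sum came within the allowance: 6.8 kcal/mol, 0.5 kcal/mol from its barrier at ωB97M-V/def2-TZVP; without the median added the miss is 2.5 kcal/mol; this step is itself among the 35 steps counted.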